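The diene `[CH2:5]=[CH:1]/[CH:3]=[CH:2]/Cl` carries a chlorine on C2, one end of its four-carbon chain, while the other end, C5, is a plain methylene carbon. In the quinone `O=C1C=CC(=O)[C:8](Br)=[CH:6]1` the reacting double bond C8-C6 lies between the two carbonyl groups of the six-membered ring, and C8 bears a bromine. Two bonds form, C5-C8 and C2-C6. C5-C1, C3-C2 and C8-C6 each drop to a single bond, and C1-C3 rises to a double bond. The reacting atoms make a ring of six at the endo transition state, and the product `O=C1C=CC(=O)[C@]2(Br)CC=C[C@H](Cl)[C@H]12` has a new six-membered ring fused to the old one, with bromine on a ring-fusion carbon.

The forecaster reasoned that the two carbonyl groups and the bromine should make the quinone double bond a strong acceptor of electrons. It reasoned that the chlorinated diene would be a fair donor, so that the pairing should keep the climb moderate. The forecaster thought that the fully substituted carbon at C8 and the chlorine at C2 would add some cost on top. For the reaction energy, the forecaster argued that trading two pi bonds for two sigma bonds should release much energy. It expected the lost conjugation within the quinone, the lost conjugation of the diene with chlorine and the halogenated ring-fusion carbon to take part of that release away.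

A height needs a convention: barriers are counted from the separated molecules; unless something else is named they are given in electronic energy, in the gas phase, at ωB97M-V/def2-TZVP//B3LYP-D3(BJ)/def2-SVP. Under this convention the saddle point stands at a 15.7 kcal/mol barrier in electronic energy above the separated molecules at ωB97M-V/def2-TZVP//B3LYP-D3(BJ)/def2-SVP in the gas phase. On the height of the saddle point, the blind forecast of 18.0 kcal/mol for the barrier in electronic energy above the separated molecules at ωB97M-V/def2-TZVP//B3LYP-D3(BJ)/def2-SVP in the gas phase came out 2.3 kcal/mol too high. The step as a whole shows a -44.2 kcal/mol reaction energy in electronic energy between the separate, relaxed molecules of the two sides at ωB97M-V/def2-TZVP//B3LYP-D3(BJ)/def2-SVP in the gas phase. The blind forecast of -30.0 kcal/mol for the reaction energy in electronic energy between the separate, relaxed molecules of the two sides at ωB97M-V/def2-TZVP//B3LYP-D3(BJ)/def2-SVP in the gas phase came out 14.2 kcal/mol too high.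

The same saddle point can also be counted from another zero. The two molecules first form a complex, and from there the calculation finds an 18.9 kcal/mol barrier in electronic energy above the complex of the two partners at ωB97M-V/def2-TZVP//B3LYP-D3(BJ)/def2-SVP in the gas phase. At the level of the geometry, counted from the complex of the two partners the barrier in electronic energy at B3LYP-D3(BJ)/def2-SVP in the gas phase is 6.4 kcal/mol higher than counted from the separated molecules. The depth of the complex is no sharp number here: in a double-zeta basis close partners borrow each other's basis functions, and that lowers both the complex and the transition state by a few kcal/mol against the separated molecules.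

The level of theory can be changed on fixed geometries: the barrier in electronic energy above the separated molecules in the gas phase, always with the saddle point and the minima on both sides as optimised at B3LYP-D3(BJ)/def2-SVP, comes to 8.8 kcal/mol at B3LYP-D3(BJ)/def2-SVP, 9.2 kcal/mol at B3LYP-D3(BJ)/6-31G(d), 15.6 kcal/mol at M06-2X/def2-TZVP and 15.7 kcal/mol at ωB97M-V/def2-TZVP. Against the geometry's own level, set against B3LYP-D3(BJ)/def2-SVP, B3LYP-D3(BJ)/6-31G(d)//B3LYP-D3(BJ)/def2-SVP moves the barrier, counted from the separated molecules, by 0.3 kcal/mol, which counts as about the same, both in electronic energy in the gas phase. For the other functional, set against B3LYP-D3(BJ)/def2-SVP, M06-2X/def2-TZVP//B3LYP-D3(BJ)/def2-SVP raises the barrier, counted from the separated molecules, by 6.8 kcal/mol, both in electronic energy in the gas phase.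

The medium comes last. For the polar solvent, going from the gas phase to a conductor-like polarizable continuum model of acetonitrile at B3LYP-D3(BJ)/def2-SVP, in electronic energy, lowers the barrier, counted from the separated molecules, by 1.6 kcal/mol. With the second model of that solvent, going from the gas phase to the SMD (solvation model based on density) continuum model of acetonitrile at B3LYP-D3(BJ)/def2-SVP, in electronic energy, moves the barrier, counted from the separated molecules, by 1.0 kcal/mol, which counts as about the same. For toluene, going from the gas phase to a conductor-like polarizable continuum model of toluene at B3LYP-D3(BJ)/def2-SVP, in electronic energy, moves the barrier, counted from the separated molecules, by 0.8 kcal/mol, which counts as about the same, and going from the gas phase to the SMD (solvation model based on density) continuum model of toluene at B3LYP-D3(BJ)/def2-SVP, in electronic energy, moves the barrier, counted from the separated molecules, by 0.5 kcal/mol, which counts as about the same.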